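`C[N+:4](=[CH2:9])[N-:5]C(=O)C(F)(F)F.N#CC[C:2]#[CH:6]>>C[N:4]1[CH2:9][C:2](CC#N)=[CH:6][N:5]1C(=O)C(F)(F)F`

`C[N+:4](=[CH2:9])[N-:5]C(=O)C(F)(F)F.COC(OC)[C:2]#[CH:6]>>COC(OC)[C:2]1=[CH:6][N:5](C(=O)C(F)(F)F)[N:4](C)[CH2:9]1`

Taken from left to right as drawn, each of the two reactions is a 1,3-dipolar cycloaddition of an azomethine imine to an alkyne.

Same in both: the left-hand side is two molecules, and one of them is the identical azomethine imine. In it, N4 carries a formal plus, a methyl group and a double bond to the methylene carbon C9. N5 carries a formal minus and the trifluoroacetyl group, and it is singly bonded to N4. The second molecule is a terminal alkyne, with C2-C6 as its triple bond and a hydrogen on C6.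

The right-hand side is one molecule with a five-membered ring. Going round, the ring reads N4, C9, C2, C6, N5, then back to N4.

Bond changes, the same for both members: C9-C2 forms and N5-C6 forms. C9-N4 drops to a single bond. C2-C6 is triple on the left and double on the right. The formal charges on N4 and N5 are gone.

Now the one thing that differs, the group on C2. The cyanomethyl member has a methylene carrying a cyano group there; the dimethoxymethyl member has a carbon carrying a hydrogen and two methoxy groups. On the left this group sits on an alkyne carbon. On the right it sits on a ring carbon, bonded to C9 and double-bonded to C6. Either way it stands directly on an atom whose bonds change. The cyano carbon and the methoxy oxygens each stand two bonds from C2.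

The level B3LYP-D3(BJ)/def2-SVP and the gas phase are common to the four reaction energies; structures are not part of the comparison: reactants and products are those of B3LYP-D3(BJ)/def2-SVP, and so are the harmonic frequencies; one definition serves both members: right-hand side less left-hand side, taken between the separate, relaxed molecules of the two sides; a difference of 1.0 kcal/mol or less is too close to call; above that, the lower reaction energy is the more negative or less positive one; each free energy is that of ideal gases at 1 atm and 298.15 K; where two molecules become one, the free motion of two is traded for vibration in one, and the entropy so lost puts the reaction energy in free energy above the electronic one.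

The cyanomethyl member has a reaction energy of -62.9 kcal/mol in electronic energy, the dimethoxymethyl member one of -64.9 kcal/mol: the dimethoxymethyl member is lower in reaction energy by 2.0 kcal/mol.

In free energy, -44.8 kcal/mol is computed as the reaction energy of the cyanomethyl member, -46.7 kcal/mol as that of the dimethoxymethyl member: the dimethoxymethyl member is lower in reaction energy by 1.9 kcal/mol.

On paper, the dimethoxymethyl member's reaction forwards and the cyanomethyl member's backwards add up to an exchange, whose energy is the dimethoxymethyl member's reaction energy less the cyanomethyl member's.

As the kind of energy changes, the cyanomethyl member's reaction energy shifts by +18.1 kcal/mol, the dimethoxymethyl member's by +18.2 kcal/mol; the difference between the two changes by 0.1 kcal/mol, from -2.0 kcal/mol to -1.9 kcal/mol.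

For this class the count runs over 263 pairs, which draw on 257 reactions: by size, reaction energies shift by 18.0 kcal/mol in the median and differences change by 0.5 kcal/mol; eight in ten differences change by no more than 1.0 kcal/mol; 197 pairs can be ranked in electronic energy, and in free energy the ranking is unchanged in 194, reversed in none and lost, as too close, in 3; this pair is one of the pairs counted for the class.

If a pair is a new one of this class, estimate the difference in free energy by the one in electronic energy; eight times out of ten the two lie within 1.0 kcal/mol; the ranking is kept in 194 of 197 ranked pairs; a difference changes by 0.5 kcal/mol in the median, a reaction energy on its own shifts by 18.0 kcal/mol: at least twice as much; what is measured is the change of the kind of energy, not the error of the harmonic treatment.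

In this pair the difference changes by 0.1 kcal/mol, within the rule's 1.0 kcal/mol; the ranking is the same both times: the dimethoxymethyl member lies lower in electronic energy and in free energy.

How often such an estimate holds was counted on some computed cases of the class; for further cases it may hold less often.

On the same geometries the more reliable ωB97M-V/def2-TZVP gives electronic reaction energies of -60.2 kcal/mol for the cyanomethyl member and -61.6 kcal/mol for the dimethoxymethyl member.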